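`[CH:8]#[CH:2].CC(=O)OC[S:3][OH:9]>>CC(=O)OC[S@:3]([CH:2]=[CH2:8])=[O:9]`

`[CH:8]#[CH:2].c1cncc([S:3][OH:9])c1>>c1cncc([S@:3]([CH:2]=[CH2:8])=[O:9])c1`

Read from left to right, both reactions drawn here are of one class: each is a syn addition of a sulfenic acid to an alkyne over five centres, giving the vinyl sulfoxide.

One group is changed between the two structures: the group on S3. In the acetoxymethyl member, S3 carries a methylene carbon, and that carbon carries the oxygen of an acetate ester. In the 3-pyridyl member, S3 is bonded straight to a carbon of a six-membered pyridine ring, with one ring carbon between that carbon and the ring nitrogen. Each member starts from two molecules. One is ethyne, with C8 and C2 joined by a triple bond and each carrying a hydrogen. The other is a sulfenic acid, in which S3 is bonded to O9 and O9 to H9. In both members the bond C2-S3 forms, the bond C8-H9 forms, and the bond O9-H9 breaks. The changed group therefore sits directly on an atom that takes on a new bond, and it is still on S3 in the product. Each product is a vinyl sulfoxide: S3 carries O9, drawn with a double bond, the vinyl group made of C2 and C8, now joined by a double bond, and the group that tells the two members apart.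

The two barriers have the same kind of zero: the separated molecules; every barrier below is an electronic energy at B3LYP-D3(BJ)/def2-SVP; two barriers that lie 1.0 kcal/mol or less apart count as too close to call; one set of geometries, from the gas phase, serves both media.

The acetoxymethyl member comes to a barrier of 14.4 kcal/mol in the gas phase, the 3-pyridyl member to one of 8.1 kcal/mol, a gap of 6.3 kcal/mol with the 3-pyridyl member as the lower.

In a conductor-like polarizable continuum model of acetonitrile the barrier is 15.3 kcal/mol for the acetoxymethyl member and 11.7 kcal/mol for the 3-pyridyl member: the two lie 3.6 kcal/mol apart, and the 3-pyridyl member has the lower barrier.

The acetoxymethyl member's barrier moves by +0.9 kcal/mol from the gas phase to the conductor-like model of acetonitrile, the 3-pyridyl member's by +3.6 kcal/mol; the 3-pyridyl member's barrier less the acetoxymethyl member's makes a gap of -6.3 kcal/mol before the change and of -3.6 kcal/mol after, a move of 2.7 kcal/mol.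

With 274 pairs of 197 reactions of this class counted, 3.0 kcal/mol is the median size of a barrier's move and 0.3 kcal/mol that of a gap's; eight of ten gaps move by 0.8 kcal/mol or less; 119 of the pairs have a gap that is called in the gas phase: in the conductor-like model of acetonitrile the order is kept in 99 of these, turned round in none and too close to call in 20; this pair is one of those counted.

Turning to a further pair of the class, the gap in the conductor-like model of acetonitrile is estimated as the gap in the gas phase, plus or minus 0.8 kcal/mol in eight cases of ten; a barrier by itself moves by 3.0 kcal/mol in the median, at least twice as far as a gap (0.3 kcal/mol); these numbers leave aside how near the continuum model comes to the truth.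

Here the gap moves by 2.7 kcal/mol, which is beyond the allowance of 0.8 kcal/mol; the order of the two holds, with the 3-pyridyl member the lower in the gas phase as in the conductor-like model of acetonitrile.

How often such an estimate holds was counted on some computed cases of the class; for further cases it may hold less often.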